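The reaction is drawn as `C/[N+:1]([CH2-:6])=[CH:3]/[C:5](C)=[O:10].c1cc([C:2]#[CH:7])ccn1>>C[N:1]1[CH2:6][C:2](c2ccncc2)=[CH:7][C@H:3]1[C:5](C)=[O:10]`. On the left, N1 carries a methyl group and a formal positive charge, and it is bonded to both C6 and C3. C6 is a methylene end with a formal negative charge and no further substituent. C3 bears one hydrogen and an acetyl group, whose carbonyl carbon is C5 and whose oxygen is O10, so C5 stands next to a reacting atom. In the other molecule, C2 and C7 are the two carbons of the triple bond: C2 bears a pyridine ring at the ring carbon opposite the ring nitrogen, and C7 bears one hydrogen.

The step drawn here, read from left to right, is a 1,3-dipolar cycloaddition of an azomethine ylide to an alkyne.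

Two bonds form, C3-C7 and C6-C2. C6 is joined to the carbon that bears the pyridine ring, and C3 to the carbon that bears the hydrogen. C7-C2 is drawn as a triple bond on the left and as a double bond on the right, and N1-C3 as a double bond on the left and as a single bond on the right. The product is a five-membered ring with one nitrogen atom in it, and it carries the methyl group on that nitrogen, the pyridine ring on one carbon of the ring double bond and the acetyl group on a ring carbon next to the nitrogen. Both formal charges of the left-hand structure are gone from the drawing of the product.

What the drawing leaves open is read from the path, taken from the reactant end to the product end. In this discussion, the level is B3LYP-D3(BJ)/def2-SVP in the gas phase and the energies are given in electronic energy, unless something else is named; a barrier is counted from the complex of the two partners. Throughout, by bond order is meant the Wiberg bond order in the IAO basis, by charge the IAO charge.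

What separates C3 from C7 and C6 from C2 near the start of the stretch, and at what energy? The point at 2% of the stretch of the path in which the bonds change has an electronic energy at B3LYP-D3(BJ)/def2-SVP in the gas phase of 5.6 kcal/mol above the complex of the two partners, with 2.70 Å for C3-C7 (bond order 0.07), 2.80 Å for C6-C2 (0.05).

Where on this stretch does the transition state lie? The transition state is reached at 34% of the stretch of the path in which the bonds change. Judged by how far the bond changes have come at the transition state, 25% on average (under 40% early, over 60% late), the transition state is early; the per cent of the stretch says where it lies on the way, which is another measure. In the transition state, the acetyl carbonyl group is s-cis to the reacting N1-C3 double bond beside it.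

How high does it stand? The climb comes out as a 9.7 kcal/mol barrier at B3LYP-D3(BJ)/def2-SVP in the gas phase, in electronic energy, above the complex of the two partners. Beside it stands a 10.8 kcal/mol barrier at ωB97M-V/def2-TZVP//B3LYP-D3(BJ)/def2-SVP in the gas phase, in electronic energy, above the complex of the two partners. The path has a single stage.

How far have C3-C7 and C6-C2 come on the far side of the transition state? The point at 73% of the stretch of the path in which the bonds change has an electronic energy at B3LYP-D3(BJ)/def2-SVP in the gas phase of 14.4 kcal/mol below the complex of the two partners, with 1.87 Å for C3-C7 (bond order 0.76), 1.89 Å for C6-C2 (0.75).

The path goes on beyond the point at 73% of that stretch: the energy there is still 40.9 kcal/mol above the minimum at the product end of the path. The calculation gives a reaction energy of -55.3 kcal/mol at B3LYP-D3(BJ)/def2-SVP in the gas phase, in electronic energy, between the minima at the two ends of the path.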